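The bonds to be made and broken in this step go by the atom labels of `CC(=O)OC[C:6]([C-:3](S(C)(=O)=O)[N+:5](C)=[CH2:1])=[O:4]>>CC(=O)OC[C:6]1=[C:3](S(C)(=O)=O)[N:5](C)[CH2:1][O:4]1`. The step drawn here, read from left to right, is a ring closure of an acyl azomethine ylide to a 4-oxazoline. The reactant carries its two formal charges on neighbouring atoms: C3 is the negative end and N5 the positive one. N5 holds a methyl group and is double-bonded to C1, a methylene end with two hydrogens. C3 holds a methylsulfonyl group and is singly bonded to C6. C6 is a carbonyl carbon, double-bonded to O4, and its third substituent is an acetoxymethyl group, in which a methylene is linked through oxygen to an acetyl group. The one new bond is C1-O4, which joins the methylene end on N5 to the carbonyl oxygen and closes a five-membered ring of O4, C6, C3, N5 and C1. The drawing has no bond that breaks outright; two double bonds are reduced instead. N5-C1 drops to a single bond, and C6-O4 drops to a single bond as well. The product as drawn carries no formal charge on any atom, and N5 in it has three single bonds, to the methyl group, C1 and C3. C3-C6 rises to a double bond, which lies inside the new ring. Every barrier here is an electronic energy at B3LYP-D3(BJ)/def2-SVP; every structure stays as optimised in the gas phase; a solvent model changes the energy alone; each barrier stands above the reactant at its lowest located minimum. This step's barrier stands at 5.9 kcal/mol in the gas phase and at 7.4 kcal/mol in a conductor-like polarizable continuum model of acetonitrile; that makes a shift of +1.5 kcal/mol. Across the 55 steps counted in this class, eight of ten shifts lie from +0.4 kcal/mol to +2.0 kcal/mol, around a median of +1.2 kcal/mol; this step, itself counted, lies within that span. Should a further step of the class come up, the barrier in the gas phase plus 1.2 kcal/mol serves as the estimate of the one in the conductor-like model of acetonitrile; the margin on that is 0.8 kcal/mol (so far does the span reach from its median); the margin is as wide as the shift scatters in the class and says nothing of a model's accuracy; at 0.8 kcal/mol the margin is over half of the median's 1.2 kcal/mol: the rule says which way the barrier shifts rather than how far. With this step's own numbers the rule reads 5.9 kcal/mol plus 1.2 kcal/mol, or 7.1 kcal/mol; the barrier computed in the conductor-like model of acetonitrile is 7.4 kcal/mol; the two lie 0.3 kcal/mol apart, inside the margin; had nothing been added, 1.5 kcal/mol would lie between the two.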